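Bonds to keep track of in `C[C@@H:4]1[CH:1]=[C:3](Br)[CH2:5][N:8]=[N:9]1>>C/[CH:4]=[CH:1]\[C:3](Br)=[CH2:5].[N:8]#[N:9]`: C4-N9 breaks and C5-N8 breaks, and those two are the whole list of bonds lost outright. Nothing forms between atoms that start apart; everything else on the list is a change of order between atoms already joined. As drawn, from left to right, this step is a retro-Diels-Alder loss of dinitrogen from a 3,6-dihydropyridazine to a diene.

Reactant, then. `C[C@@H:4]1[CH:1]=[C:3](Br)[CH2:5][N:8]=[N:9]1` is a six-membered ring, and walking round it gives C4, C1, C3, C5, N8, N9 and back to C4. C1-C3 and N8-N9 are its two double bonds as drawn; C4-C1, C3-C5, C5-N8 and C4-N9 are single. The two nitrogens are neighbours in the ring, and each has one carbon partner: N9 on C4, N8 on C5.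

Now what the reacting atoms carry. C4 bears a methyl group and one hydrogen, and it is a stereocentre as drawn. C5 is a methylene, with two hydrogens and no other group. C1 bears one hydrogen. C3 bears the bromine and no hydrogen. So the two carbons that lose nitrogen are different: C4 has the methyl group on it, while C5 has nothing on it but sits directly next to the bromine-bearing C3. The bromine is two bonds away from C4, by way of C1.

Products: the diene `[CH2:5]=[C:3](Br)/[CH:1]=[CH:4]\C` and dinitrogen `[N:8]#[N:9]`. The four ring carbons survive as an open chain in the order C4, C1, C3, C5. C4-C1 rises to a double bond, C3-C5 rises to a double bond, and C1-C3 drops to a single bond. N8-N9 rises to a triple bond and leaves as the small molecule. In the drawn diene the methyl group is still on C4, the bromine is still on C3, and C5 is the terminal methylene. Across C4-C1 the methyl group and C3 are drawn cis.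

Tally for the notes: two bonds break, none forms, four change order, and every one of the six ring bonds is on the list. What I want from the path is where C4-N9 and C5-N8 stand at the saddle point.

At B3LYP-D3(BJ)/def2-SVP in the gas phase: electronic energies, counted from the minimum at the reactant end of the path; a bond's progress is the share made of its change in Wiberg bond order between the path's two ends. The step has a barrier of 12.8 kcal/mol and a reaction energy of -32.2 kcal/mol. The saddle point has C4-N9 at 1.83 Å (bond order 0.56) and C5-N8 at 1.88 Å (bond order 0.55). 42%: so far, on the mean, the two breaking bonds have come at the saddle point; over 274 steps of the class, computed alike, the median is 38%, and the middle eight tenths run from 35% to 41%: this step lies at the upper edge of that span, within a point of its end. Halved at the median of their reaction energies, -31.5 kcal/mol, these steps show a median of 38% at the saddle points of the more downhill half and of 39% in the other half: within a point of each other: in this class the two halves do not part; this step is of the more downhill half. Beside two other classes computed alike, from the most downhill on, each with its median reaction energy and the median of how far the bonds have come at its saddle points: this step's own class, 274 steps: -31.5 kcal/mol, 38%; 43 steps of the kind a 4 pi electrocyclic ring closure of a pentadienyl cation: -19.5 kcal/mol, 29%; 46 steps of the kind a 1,3-shift of a silyl group from nitrogen to oxygen: +9.2 kcal/mol, 51%. A next step of this step's class has 3 points to allow for around the class's median: eight of ten or more of its steps keep within that.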